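`Clc1ccc([C@@H:8]([CH2:2][CH:7]=[CH2:1])[CH:6]=[CH2:9])cc1`

Notes to self, for when I come back to this rearrangement. The ring in which everything happens runs C1, C7, C2, C8, C6, C9: at the saddle point the reacting atoms form a ring of six atoms, and its shape is a boat. The starting material is `Clc1ccc([C@@H:8]([CH2:2][CH:7]=[CH2:1])[CH:6]=[CH2:9])cc1`. C8 carries the chlorophenyl group, an allyl arm (C2, C7, C1) and a vinyl arm (C6, C9). Reading the drawn structures: C1-C9 forms, joining the two terminal alkene carbons, and C2-C8 breaks. C7-C2 rises to a double bond and C8-C6 rises to a double bond. C1-C7 drops to a single bond and C6-C9 drops to a single bond. The product is `Clc1ccc(/[CH:8]=[CH:6]/[CH2:9][CH2:1][CH:7]=[CH2:2])cc1`, in which the alkene between C8 and C6 stands next to the aryl ring.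

The saddle point and the minima on both sides were optimised at B3LYP-D3(BJ)/def2-SVP; any other level is a single point on those structures.

Questions to keep open. How high is the barrier at the geometry's own level? What do the other four levels give for it? What does each give for the reaction energy?

Convention before any energy: unless something else is named, an energy here is an electronic energy at B3LYP-D3(BJ)/def2-SVP in the gas phase, and a barrier is counted from the reactant at its lowest located minimum.

Barriers, with the two levels that share a basis set up front: keeping the structures of the saddle point and of the minima on both sides as B3LYP-D3(BJ)/def2-SVP gave them, the barrier in electronic energy above the reactant at its lowest located minimum in the gas phase is 34.3 kcal/mol at B3LYP-D3(BJ)/def2-SVP, 36.5 kcal/mol at B3LYP/def2-SVP, 41.3 kcal/mol at M06-2X/6-31G(d), 37.2 kcal/mol at PBE0-D3(BJ)/def2-TZVP and 43.9 kcal/mol at ωB97M-V/def2-TZVP.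

Now the reaction energies, in that order of levels. The geometry's own level yields a reaction energy of -5.8 kcal/mol in electronic energy between the separate, relaxed molecules of the two sides at B3LYP-D3(BJ)/def2-SVP in the gas phase. Next comes a reaction energy of -7.9 kcal/mol in electronic energy between the separate, relaxed molecules of the two sides at B3LYP/def2-SVP//B3LYP-D3(BJ)/def2-SVP in the gas phase. Then I have a reaction energy of -5.0 kcal/mol in electronic energy between the separate, relaxed molecules of the two sides at M06-2X/6-31G(d)//B3LYP-D3(BJ)/def2-SVP in the gas phase. After that stands a reaction energy of -5.3 kcal/mol in electronic energy between the separate, relaxed molecules of the two sides at PBE0-D3(BJ)/def2-TZVP//B3LYP-D3(BJ)/def2-SVP in the gas phase. The list closes with a reaction energy of -3.3 kcal/mol in electronic energy between the separate, relaxed molecules of the two sides at ωB97M-V/def2-TZVP//B3LYP-D3(BJ)/def2-SVP in the gas phase.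

Only now the shifts of the barrier, again level by level. Set against B3LYP-D3(BJ)/def2-SVP, B3LYP/def2-SVP//B3LYP-D3(BJ)/def2-SVP raises the barrier, counted from the reactant at its lowest located minimum, by 2.2 kcal/mol, both in electronic energy in the gas phase. Set against B3LYP-D3(BJ)/def2-SVP, M06-2X/6-31G(d)//B3LYP-D3(BJ)/def2-SVP raises the barrier, counted from the reactant at its lowest located minimum, by 7.0 kcal/mol, both in electronic energy in the gas phase. Set against B3LYP-D3(BJ)/def2-SVP, PBE0-D3(BJ)/def2-TZVP//B3LYP-D3(BJ)/def2-SVP raises the barrier, counted from the reactant at its lowest located minimum, by 2.8 kcal/mol, both in electronic energy in the gas phase. Set against B3LYP-D3(BJ)/def2-SVP, ωB97M-V/def2-TZVP//B3LYP-D3(BJ)/def2-SVP raises the barrier, counted from the reactant at its lowest located minimum, by 9.6 kcal/mol, both in electronic energy in the gas phase.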